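`F[Si:5](F)(F)[CH2:7]/[CH:6]=[CH:8]/c1ccco1>>F[Si:5](F)(F)[C@@H:8](c1ccco1)[CH:6]=[CH2:7]`

`C/[CH:8]=[CH:6]/[CH2:7][Si:5](F)(F)F>>C[C@H:8]([CH:6]=[CH2:7])[Si:5](F)(F)F`

Each of the two reactions drawn here, read from left to right, is a 1,3-silyl shift of an allylsilane.

A single group separates the two structures: C8 bears a 2-furyl ring in the 2-furyl member and a methyl group in the methyl member. Everything else in the two reactants is the same. Each is built on a three-carbon chain C7-C6-C8, with a methylene at C7 and a double bond between C6 and C8. C7 carries the trifluorosilyl group, whose silicon atom is Si5. The 2-furyl ring has five ring atoms, four carbons and one oxygen. It is joined to C8 through the ring carbon next to the oxygen. In both reactions the Si5-C8 bond forms and the Si5-C7 bond breaks. C6-C8 drops to a single bond, and C7-C6 rises to a double bond. The changed group stands directly on a reacting atom: C8 receives the new bond to Si5. Each product has C8 as a stereocentre bearing hydrogen, Si5, the changed group and a vinyl group made up of C6 and C7, with C7 as its methylene end.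

One set of geometries, from the gas phase, serves both media; no lower barrier is named where the two lie within 1.0 kcal/mol; the two barriers have the same kind of zero: the reactant at its lowest located minimum; the kind of energy and the level stay the same throughout: electronic energy, at B3LYP-D3(BJ)/def2-SVP. For the 2-furyl member the barrier in the gas phase is 47.5 kcal/mol, for the methyl member it is 47.1 kcal/mol; with 0.4 kcal/mol between the two, the barriers are too close to call. The 2-furyl member's barrier stands at 46.6 kcal/mol and the methyl member's at 45.1 kcal/mol in a conductor-like polarizable continuum model of acetonitrile; between the two lies a gap of 1.5 kcal/mol, the methyl member being the lower. Set against the gas phase, the conductor-like model of acetonitrile moves the 2-furyl member's barrier by -0.9 kcal/mol and the methyl member's by -2.0 kcal/mol; taken as the methyl member's barrier less the 2-furyl member's, the gap is -0.4 kcal/mol in the gas phase and -1.5 kcal/mol in the conductor-like model of acetonitrile, a move of 1.1 kcal/mol. With 257 pairs of 198 reactions of this class counted, a gap moves by 0.3 kcal/mol in the median where a barrier moves by 1.1 kcal/mol (sizes alone), and by 0.9 kcal/mol or less in eight pairs of ten; taken over the 166 pairs whose gap is called in the gas phase: the same order in the conductor-like model of acetonitrile in 160, the other order in none, too close to call in 6; this pair is among those counted. If a further pair of this class is in question, the gap in the conductor-like model of acetonitrile is estimated as the gap in the gas phase, plus or minus 0.9 kcal/mol in eight cases of ten; against a gap's 0.3 kcal/mol, a barrier's own median move is 1.1 kcal/mol: twice as much or more; how true the continuum model is lies outside these numbers. The gap of this pair moves by 1.1 kcal/mol, which lies beyond the 0.9 kcal/mol that covers eight cases of ten; too close to call in the gas phase, the pair's order is called in the conductor-like model of acetonitrile: the methyl member has the lower barrier.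

How often such an estimate holds was counted on some computed cases of the class; for further cases it may hold less often.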